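`C=C/[CH:3]=[N+:2](\C)[CH2-:8].COCC[C:9]#[CH:4]`

Start at the reactant end of the path, with two separate molecules. One holds a chain of three atoms, C3, N2 and C8: C3 carries a vinyl group and is drawn double to N2, N2 carries a methyl group and the positive charge, and C8 is a methylene end with the negative charge. The other is an alkyne with C9 and C4 as its triple-bonded atoms: C4 carries a hydrogen, and C9 carries a chain of two methylene groups ending in a methoxy group. The reaction as drawn is `C=C/[CH:3]=[N+:2](\C)[CH2-:8].COCC[C:9]#[CH:4]>>C=C[C@@H:3]1[N:2](C)[CH2:8][CH:4]=[C:9]1CCOC`. As drawn, from left to right, this step is a 1,3-dipolar cycloaddition of an azomethine ylide to an alkyne.

Reading across the arrow, C3 binds C9 and C8 binds C4: the new bonds C3-C9 and C8-C4 form. C3-N2 drops to a single bond. C9-C4 is drawn as a triple bond on the left and as a double bond on the right. N2, C3, C9, C4 and C8 make up a five-membered ring in the product, the formal charges on N2 and C8 are gone, and C3 keeps its vinyl group as a new stereocentre. The methoxyethyl chain stays on C9.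

Following the path calls for energies and bond orders. What follows is electronic energy at B3LYP-D3(BJ)/def2-SVP in the gas phase, with each barrier counted from the complex of the two partners, wherever nothing else is named. Throughout, by bond order is meant the Wiberg bond order in the IAO basis. Where does the transition state lie? The transition state lies at 27% of the stretch of the path in which the bonds change. The atoms to look at there are C3 and C9, and C8 and C4: 27% of the way along the stretch of the path in which the bonds change, the electronic energy at B3LYP-D3(BJ)/def2-SVP in the gas phase lies 5.7 kcal/mol above the complex of the two partners; C3-C9 measures 2.60 Å (bond order 0.16), C8-C4 measures 2.35 Å (0.26).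

How high is the barrier of this step? The calculation gives a barrier of 5.7 kcal/mol above the complex of the two partners, in electronic energy at B3LYP-D3(BJ)/def2-SVP in the gas phase. Beside it stands a barrier of 6.6 kcal/mol above the complex of the two partners, in electronic energy at ωB97M-V/def2-TZVP//B3LYP-D3(BJ)/def2-SVP in the gas phase.

How far have the two forming bonds come at the transition state, counted in bond order? At the transition state the two forming bonds stand, on average, at 20% of their change in bond order; under 40% counts as early and over 60% as late, so it is early; the per cent of the stretch measures something else, the place on the way.

The path has a single stage. What do C3-C9 and C8-C4 measure on the product side of the transition state? 98% of the way along the stretch of the path in which the bonds change, the electronic energy at B3LYP-D3(BJ)/def2-SVP in the gas phase lies 50.3 kcal/mol below the complex of the two partners; C3-C9 measures 1.65 Å (bond order 0.90), C8-C4 measures 1.54 Å (0.99). The path goes on beyond the point at 98% of that stretch: the energy there is still 17.8 kcal/mol above the minimum at the product end of the path. The step carries a reaction energy of -68.1 kcal/mol between the minima at the two ends of the path, in electronic energy at B3LYP-D3(BJ)/def2-SVP in the gas phase.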